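`Cl[C:8]1=[C:2](C2CCC2)[C@H:4]2CC[C@@H:6]1[C:3]2=[O:7]`

Let us begin with what sits where on the board. Chlorine is on C8 and a cyclobutyl ring is on C2, and those two carbons share the double bond. C8 is joined to the bridgehead C6, and C2 is joined to the bridgehead C4. A saturated two-carbon bridge runs between C4 and C6, and the carbonyl carbon C3, bearing O7, spans the same two bridgeheads. The two flanks of C3 therefore differ: one leads through C6 to the chlorine carbon, the other through C4 to the cyclobutyl carbon.

We write the step down as `Cl[C:8]1=[C:2](C2CCC2)[C@H:4]2CC[C@@H:6]1[C:3]2=[O:7]>>[O+:7]#[C-:3].Cl[C:8]1=[CH:6]CC[CH:4]=[C:2]1C1CCC1`. The step drawn here, read from left to right, is a cheletropic loss of carbon monoxide from a cyclic ketone to a diene. C6-C3 and C4-C3 break, C6-C8 and C2-C4 rise to double bonds, C3-O7 rises to a triple bond, and C8-C2 drops to a single bond. C3 leaves with O7 as carbon monoxide.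

Now we ask what one should expect from these structures. The forecaster reasoned that the chlorine on C8 would take up developing density at C6 better than the cyclobutyl group could at C4. It therefore expected C6-C3 to stretch ahead of C4-C3. The forecaster pictured a single transition state with no intermediate and no second stage. The forecaster judged that this transition state would be central, with both bridgehead bonds clearly lengthened and neither fully broken. The forecaster argued that the barrier would be paid for in breaking two carbon-carbon single bonds, and it thought the substituents should lower that cost.

We now need a convention for the numbers: energies are given in electronic energy at B3LYP-D3(BJ)/def2-SVP in the gas phase, unless something else is named, and a barrier is counted from the minimum at the reactant end of the path. For the bonds, the bond orders are of Wiberg's kind, in the IAO basis and the charges are IAO charges.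

Our eyes stay on C6-C3 and C4-C3. Where does the transition state lie? The transition state lies at 48% of the stretch of the path in which the bonds change. At C3 and its two bridgehead neighbours, at 48% of the stretch of the path in which the bonds change the electronic energy at B3LYP-D3(BJ)/def2-SVP in the gas phase is 34.1 kcal/mol above the minimum at the reactant end of the path, with C6-C3 at 2.09 Å (bond order 0.40), C4-C3 at 2.09 Å (0.40). This step carries a 34.1 kcal/mol barrier in electronic energy above the minimum at the reactant end of the path at B3LYP-D3(BJ)/def2-SVP in the gas phase. Beside it stands a 37.3 kcal/mol barrier in electronic energy above the minimum at the reactant end of the path at ωB97M-V/def2-TZVP//B3LYP-D3(BJ)/def2-SVP in the gas phase. As for the height, the blind forecast of 33.0 kcal/mol for the barrier in electronic energy above the minimum at the reactant end of the path at B3LYP-D3(BJ)/def2-SVP in the gas phase lies 1.1 kcal/mol under the calculated value and counts as a hit. The position of that saddle point: the blind forecast that the transition state would be central holds: judged by how far the bond changes have come, the transition state is central. The forecast that the path would run in one stage holds: along the path the bonds change in one stage.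

Do C6-C3 and C4-C3 change one after the other? The forecast that C6-C3 would change before C4-C3 along the path does not hold: along the path C4-C3 and C6-C3 change together. C6-C3 reaches half of its change at 44% of the stretch of the path in which the bonds change, and C4-C3 reaches half of its change at 44% of that stretch. C4-C3 and C6-C3 are about equally far along at the transition state.

We then return to C3 and its two bridgehead neighbours, where at 75% of the stretch of the path in which the bonds change the electronic energy at B3LYP-D3(BJ)/def2-SVP in the gas phase is 26.7 kcal/mol above the minimum at the reactant end of the path, with C6-C3 at 2.38 Å (bond order 0.14), C4-C3 at 2.38 Å (0.14). The point at 75% of that stretch is not the path's end: its energy stands 19.7 kcal/mol above the minimum at the product end of the path. The calculation gives a reaction energy in electronic energy between the minima at the two ends of the path at B3LYP-D3(BJ)/def2-SVP in the gas phase that comes to 7.0 kcal/mol.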